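`[H]/N=[C:3](/C)[CH2:6]/[C:4](C)=[N:9]/O`

Question: how does the migration of C3 from C6 to N9 in `[H]/N=[C:3](/C)[CH2:6]/[C:4](C)=[N:9]/O` run along its path, where does the transition state lie, and how high is the barrier?

Start with the drawn structures. C3 carries a methyl group and is doubly bonded to an imine nitrogen that bears a hydrogen. Its third neighbour is the methylene carbon C6. C6 is joined in turn to C4, which carries a methyl group of its own and is doubly bonded to N9. N9 bears a hydroxyl group. In the product `[H]/N=[C:3](/C)[N:9](O)[C:4](C)=[CH2:6]` the carbon C3 keeps its methyl group and its imine nitrogen. The bond C3-N9 forms and the bond C6-C3 breaks. The bond C6-C4 rises to a double bond, and the bond C4-N9 drops to a single bond. At the transition state the reacting atoms C3, C6, C4 and N9 form a ring of four atoms.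

What would one expect from the structures alone? The forecaster reasoned that a shift across a three-atom unit through such a small ring should have no easy orbital route, and that the migrating carbon would be forced to bind two partners at once. It thought that the lone pair on N9 could engage C3 and should ease the climb somewhat, while the rupture of the bond to the methylene carbon would stay costly. The forecaster judged that what the product wins and what it gives up should roughly balance, so that the transition state should sit in the middle of the path. The forecaster argued that C3 would have to loosen from C6 before the lone pair of N9 could take hold, so C6-C3 was expected to change before C3-N9. It pictured both changes as one continuous motion that should pass no intermediate.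

Now the path itself, from the reactant end. Two conventions are needed: energies are given in electronic energy at B3LYP-D3(BJ)/def2-SVP in the gas phase, unless something else is named, and a barrier is counted from the minimum at the reactant end of the path, and by bond order is meant the Wiberg bond order in the IAO basis. The thing to look at on the way up is the pair of distances from C3 to its old and its new partner: at 26% of the stretch of the path in which the bonds change the electronic energy at B3LYP-D3(BJ)/def2-SVP in the gas phase is 48.7 kcal/mol above the minimum at the reactant end of the path, with C3-N9 at 1.95 Å (bond order 0.24), C6-C3 at 1.80 Å (0.82). The top of the path is the next stop, and the calculation finds there a 67.9 kcal/mol barrier in electronic energy above the minimum at the reactant end of the path at B3LYP-D3(BJ)/def2-SVP in the gas phase. Single points on the same geometries give a 72.2 kcal/mol barrier in electronic energy above the minimum at the reactant end of the path at ωB97M-V/def2-TZVP//B3LYP-D3(BJ)/def2-SVP in the gas phase. On the height of the climb, the blind forecast of 52.0 kcal/mol for the barrier in electronic energy above the minimum at the reactant end of the path at B3LYP-D3(BJ)/def2-SVP in the gas phase was 15.9 kcal/mol too low. As for the place of the top, the transition state comes at 47% of the stretch of the path in which the bonds change. The blind forecast that the transition state would be central holds: judged by how far the bond changes have come, the transition state is central. How do the two bonds at C3 stand relative to each other? C6-C3 and C3-N9 are about equally far along at the transition state. Turning to the sequence: the blind forecast that C6-C3 would change before C3-N9 along the path stays open: the calculation does not settle it. Regarding the profile as a whole, the forecast that the path would run in one stage holds: the path has a single stage. What remains is the product end, where C3 is to be sought at N9: at 100% of the stretch of the path in which the bonds change the electronic energy at B3LYP-D3(BJ)/def2-SVP in the gas phase is 18.8 kcal/mol above the minimum at the reactant end of the path, with C3-N9 at 1.45 Å (bond order 0.96), C6-C3 at 2.70 Å (0.00). At this level, that end of the stretch lies further above the reactant than the forecaster's guess of a rough balance would suggest.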